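The question is how high the barrier of the step `COC[C@@H:5]1[C:8](=O)[C:1](C)=[C:6]1C>>COC/[CH:5]=[C:6](/C)[C:1](C)=[C:8]=O` is, and which energy that word names. The ring as drawn has four atoms, all carbon. C5 carries one hydrogen and the methoxymethyl group, C8 carries the carbonyl oxygen, and C1 and C6 each carry a methyl group. Across the arrow, C8-C5 breaks. C8-C1 rises to a double bond, C6-C5 rises to a double bond, and C1-C6 drops to a single bond. The oxygen stays on C8, and the methoxymethyl group stays on C5. The step drawn here, read from left to right, is an electrocyclic ring opening of a cyclobutenone to a vinylketene.

The forecaster reasoned that relief from the four-membered ring would ease the barrier. It thought that breaking a full carbon-carbon single bond and twisting the ring ends would raise it. The forecaster judged that the methyl groups on C1 and C6 would stabilise the growing pi systems. It expected the methoxymethyl group on C5 to rotate outward at no penalty, but it mistook the direction: the drawn product has that group cis to the ketene, so the group rotates inward. The forecaster reasoned that the gain from opening the ring would be largely offset by the lost bond and by a less stable ketene group. It expected the open form to sit above the ring in electronic energy.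

For the energies that come next, unless something else is named, an energy here is an electronic energy at ωB97M-V/def2-TZVP on geometries from B3LYP-D3(BJ)/def2-SVP in the gas phase, and a barrier is counted from the reactant at its lowest located minimum. The calculation finds a barrier in electronic energy above the reactant at its lowest located minimum at ωB97M-V/def2-TZVP//B3LYP-D3(BJ)/def2-SVP in the gas phase that comes to 30.7 kcal/mol. For this climb, the blind forecast of 27.0 kcal/mol for the barrier in electronic energy above the reactant at its lowest located minimum at ωB97M-V/def2-TZVP//B3LYP-D3(BJ)/def2-SVP in the gas phase was 3.7 kcal/mol too low.

Zero-point energy is the vibrational energy that a molecule keeps even in its lowest vibrational level. With that term included, the step has a barrier in electronic energy with zero-point energy above the reactant at its lowest located minimum at ωB97M-V/def2-TZVP//B3LYP-D3(BJ)/def2-SVP in the gas phase that comes to 29.0 kcal/mol. Passing to enthalpy, the step shows a barrier in enthalpy above the reactant at its lowest located minimum at ωB97M-V/def2-TZVP//B3LYP-D3(BJ)/def2-SVP in the gas phase that comes to 29.0 kcal/mol. The harmonic treatment of free energy yields a barrier in free energy (harmonic, 1 atm) above the reactant at its lowest located minimum at ωB97M-V/def2-TZVP//B3LYP-D3(BJ)/def2-SVP in the gas phase that comes to 29.0 kcal/mol. Treating the low modes after Grimme yields a barrier in free energy (low modes after Grimme, 1 atm) above the reactant at its lowest located minimum at ωB97M-V/def2-TZVP//B3LYP-D3(BJ)/def2-SVP in the gas phase that comes to 28.9 kcal/mol. The other standard state brings a barrier in free energy (harmonic, 1 M) above the reactant at its lowest located minimum at ωB97M-V/def2-TZVP//B3LYP-D3(BJ)/def2-SVP in the gas phase that comes to 29.0 kcal/mol. With the low modes after Grimme, that standard state brings a barrier in free energy (low modes after Grimme, 1 M) above the reactant at its lowest located minimum at ωB97M-V/def2-TZVP//B3LYP-D3(BJ)/def2-SVP in the gas phase that comes to 28.9 kcal/mol.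

Now the end of the step. The step has a reaction energy of 5.5 kcal/mol in electronic energy between the minima at the two ends of the path at ωB97M-V/def2-TZVP//B3LYP-D3(BJ)/def2-SVP in the gas phase. It also has a reaction energy of 4.4 kcal/mol in electronic energy between the minima at the two ends of the path at B3LYP-D3(BJ)/def2-SVP in the gas phase. The calculation adds a reaction energy of 6.9 kcal/mol in electronic energy between the separate, relaxed molecules of the two sides at ωB97M-V/def2-TZVP//B3LYP-D3(BJ)/def2-SVP in the gas phase. The blind forecast of 4.0 kcal/mol for the reaction energy in electronic energy between the separate, relaxed molecules of the two sides at ωB97M-V/def2-TZVP//B3LYP-D3(BJ)/def2-SVP in the gas phase was 2.9 kcal/mol too low.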